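As drawn, `[CH:4]#[N+:9][CH2-:2]` is a chain of three heavy atoms. A central nitrogen, N9, bears a formal positive charge. On one side of it stands the methine carbon C4, drawn with a triple bond to N9; on the other side stands the methylene carbon C2, which bears the formal negative charge. The partner `[CH2:5]=[CH:3]N(C)C` is an alkene. Its carbon C3 bears a dimethylamino group, and its terminal carbon C5 bears hydrogens alone. The labelled reaction is `[CH:4]#[N+:9][CH2-:2].CN(C)[CH:3]=[CH2:5]>>CN(C)[C@@H:3]1[CH2:2][N:9]=[CH:4][CH2:5]1`.

In the product `CN(C)[C@H:3]1[CH2:5][CH:4]=[N:9][CH2:2]1` a new bond C4-C5 joins the methine end to the unsubstituted alkene carbon, and a new bond C2-C3 joins the methylene end to the carbon with the amino group. The product is a five-membered ring in which C3 is a stereocentre. The alkene bond C5-C3 drops to a single bond. N9 is left with a double bond to C4.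

Two questions remain open once the structures have been read. How high is the barrier of this step? And how does that number depend on the level at which the energy is evaluated? On the conventions, barriers are counted from the separated molecules; unless something else is named they are given in electronic energy, in the gas phase, at B3LYP-D3(BJ)/def2-SVP. That level is also the one at which the geometries were optimised.

For the barrier itself, the barrier in electronic energy above the separated molecules in the gas phase, always with the saddle point and the minima on both sides as optimised at B3LYP-D3(BJ)/def2-SVP, comes to 6.0 kcal/mol at B3LYP-D3(BJ)/def2-SVP, 8.1 kcal/mol at B3LYP-D3(BJ)/def2-TZVP, 8.3 kcal/mol at M06-2X/6-31G(d), 12.6 kcal/mol at ωB97M-V/def2-TZVP, 10.1 kcal/mol at ωB97X-D/6-311+G(d,p) and 9.4 kcal/mol at ωB97X-D/def2-SVP.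

The energy of reaction is taken through the same sequence. The geometry's own level yields a -63.4 kcal/mol reaction energy in electronic energy between the separate, relaxed molecules of the two sides at B3LYP-D3(BJ)/def2-SVP in the gas phase. Next stands a -59.1 kcal/mol reaction energy in electronic energy between the separate, relaxed molecules of the two sides at B3LYP-D3(BJ)/def2-TZVP//B3LYP-D3(BJ)/def2-SVP in the gas phase. The third entry is a -75.9 kcal/mol reaction energy in electronic energy between the separate, relaxed molecules of the two sides at M06-2X/6-31G(d)//B3LYP-D3(BJ)/def2-SVP in the gas phase. Then comes a -70.7 kcal/mol reaction energy in electronic energy between the separate, relaxed molecules of the two sides at ωB97M-V/def2-TZVP//B3LYP-D3(BJ)/def2-SVP in the gas phase. The two remaining levels give a -71.3 kcal/mol reaction energy in electronic energy between the separate, relaxed molecules of the two sides at ωB97X-D/6-311+G(d,p)//B3LYP-D3(BJ)/def2-SVP in the gas phase and a -72.6 kcal/mol reaction energy in electronic energy between the separate, relaxed molecules of the two sides at ωB97X-D/def2-SVP//B3LYP-D3(BJ)/def2-SVP in the gas phase.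

What is left is the difference of each barrier from that of the geometry's own level, in the same sequence. Set against B3LYP-D3(BJ)/def2-SVP, B3LYP-D3(BJ)/def2-TZVP//B3LYP-D3(BJ)/def2-SVP raises the barrier, counted from the separated molecules, by 2.1 kcal/mol, both in electronic energy in the gas phase. Set against B3LYP-D3(BJ)/def2-SVP, M06-2X/6-31G(d)//B3LYP-D3(BJ)/def2-SVP raises the barrier, counted from the separated molecules, by 2.3 kcal/mol, both in electronic energy in the gas phase. Set against B3LYP-D3(BJ)/def2-SVP, ωB97M-V/def2-TZVP//B3LYP-D3(BJ)/def2-SVP raises the barrier, counted from the separated molecules, by 6.5 kcal/mol, both in electronic energy in the gas phase. Set against B3LYP-D3(BJ)/def2-SVP, ωB97X-D/6-311+G(d,p)//B3LYP-D3(BJ)/def2-SVP raises the barrier, counted from the separated molecules, by 4.1 kcal/mol, both in electronic energy in the gas phase. Set against B3LYP-D3(BJ)/def2-SVP, ωB97X-D/def2-SVP//B3LYP-D3(BJ)/def2-SVP raises the barrier, counted from the separated molecules, by 3.4 kcal/mol, both in electronic energy in the gas phase.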